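`C[C:6]1=[CH:9][C:4]2(N)N[CH:8]12`

Student: If I see only the drawn structures of this ring opening, how high a barrier and what kind of transition state can I read from them?

Tutor: Let us follow somebody who tried just that. The forecaster thought at once of the bond C4-C8, shared by both small rings of the reactant. To see what that means, look at the reactant `C[C:6]1=[CH:9][C:4]2(N)N[CH:8]12`. A three-membered ring made of C4, C8 and the ring nitrogen is fused to a four-membered ring made of C6, C9, C4 and C8. C4 carries an amino group and C6 a methyl group. In the product `C[c:6]1[cH:9][c:4](N)[nH][cH:8]1` the bond C4-C8 is lost, and the five atoms C6, C9, C4, nitrogen and C8 remain as one five-membered ring.

The forecaster reasoned that opening this shared bond would release both small rings at once. It reasoned that the freed electron pair would join the C6-C9 double bond and the lone pair of the ring nitrogen. The product should therefore lie very much lower in energy than the reactant. The forecaster argued that the amino group would support whatever character builds up at C4 as the bond stretches, and that the ring nitrogen would do the same for C8. The bond was thought to be weakened from the start. From these two thoughts the forecaster concluded that the transition state would come early, and that C4-C8 would be stretched only somewhat beyond a normal single bond there. For the barrier, the forecaster thought of comparable bicyclic hydrocarbons, which it judged to need moderate activation. The nitrogen atom and the amino group were expected to bring that value down further.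

Now to the calculation, starting with the geometry. The optimised structures have C4-C8 measuring 1.51 Å at the reactant end of the path and C4-C8 measuring 1.94 Å at the transition state. On this distance, the forecast of 2.00 Å for C4-C8 came out 0.06 Å too long, which counts as a hit. The saddle point itself carries a single imaginary frequency of 379i cm-1, and the path has a single stage.

Next comes the energy, and a convention is needed for it: the level is M06-2X/def2-TZVP//B3LYP-D3(BJ)/def2-SVP in the gas phase and the energies are given in electronic energy, unless something else is named; a barrier is counted from the minimum at the reactant end of the path. The climb out of the reactant is a barrier in electronic energy above the minimum at the reactant end of the path at M06-2X/def2-TZVP//B3LYP-D3(BJ)/def2-SVP in the gas phase that comes to 19.5 kcal/mol. The blind forecast of 17.0 kcal/mol for the barrier in electronic energy above the minimum at the reactant end of the path at M06-2X/def2-TZVP//B3LYP-D3(BJ)/def2-SVP in the gas phase came out 2.5 kcal/mol too low.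

What remains is where along the path the saddle point lies. One word on terms: by bond order is meant the Wiberg bond order in the IAO basis, by charge the IAO charge, at B3LYP-D3(BJ)/def2-SVP. The computed structure shows a bond order of 0.37 for C4-C8 at the transition state, and C4-C8 has made 68% of its change in bond order. As to the position, the blind forecast that the transition state would be early does not hold: the transition state is late.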